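`[CH2:3]=[N+:8]=[N-:5].C[C:7]([N+](=O)[O-])=[CH2:1]>>C[C@@:7]1([N+](=O)[O-])[CH2:3][N:8]=[N:5][CH2:1]1`

`[CH2:3]=[N+:8]=[N-:5].C[C:7](CO)=[CH2:1]>>C[C@@:7]1(CO)[CH2:3][N:8]=[N:5][CH2:1]1`

The two reactions drawn here belong to one class: read from left to right, each is a 1,3-dipolar cycloaddition of a diazo compound to an alkene.

The single change between the two structures is the group on C7: a nitro group in the nitro member, a hydroxymethyl group in the hydroxymethyl member. The diazo compound is common to both: a methylene carbon, C3, is joined to the central nitrogen N8, which is joined to the terminal nitrogen N5. Each alkene has a terminal methylene carbon, C1, double-bonded to C7, and C7 also carries a methyl group. In both members two bonds form, C3-C7 and N5-C1. C3-N8 and C7-C1, each drawn double, drop to a single bond. The changed group stands directly on C7, an atom that gains a bond. Each product is a five-membered ring of C7, C3, N8, N5 and C1, with a double bond between N8 and N5; C7 in that ring holds the methyl group and the changed group.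

The two barriers have the same kind of zero: the separated molecules; both kinds of energy rest on the geometries computed at B3LYP-D3(BJ)/def2-SVP, and the harmonic frequencies are computed there too; the level and the medium stay the same throughout: B3LYP-D3(BJ)/def2-SVP, in the gas phase; two barriers that lie 1.0 kcal/mol or less apart count as too close to call; for the free energies every molecule counts as an ideal gas at 1 atm and 298.15 K; at the saddle point the two molecules move as one: of two molecules' translation and rotation only one molecule's is left, and the free energy counts that loss where the electronic energy does not. In electronic energy one finds a barrier of 9.6 kcal/mol for the nitro member and of 14.4 kcal/mol for the hydroxymethyl member: the two lie 4.8 kcal/mol apart, and the nitro member has the lower barrier. In free energy the calculation gives 23.7 kcal/mol for the nitro member and 27.9 kcal/mol for the hydroxymethyl member: the nitro member has the lower barrier, by 4.2 kcal/mol. Going from electronic energy to free energy, the barrier of the nitro member moves by +14.1 kcal/mol, that of the hydroxymethyl member by +13.5 kcal/mol; with its sign, as the hydroxymethyl member's barrier less the nitro member's, the gap reads +4.8 kcal/mol and then +4.2 kcal/mol: a move of 0.6 kcal/mol. Among 122 counted pairs that 139 reactions of the class form, a single barrier moves by a median of 13.7 kcal/mol, the gap of a pair by a median of 0.5 kcal/mol, signs left aside; eight of ten gaps stay within 1.0 kcal/mol; of the 102 pairs whose gap is called in electronic energy, the order in free energy is the same in 99, the reverse in none and too close to call in 3; the count takes in this pair too. As for a further pair of this class, the gap in electronic energy carries over to free energy as it is, within 1.0 kcal/mol in eight cases of ten; a single barrier is another matter: its median move, 13.7 kcal/mol, is at least twice the gap's, 0.5 kcal/mol; what is counted is what the change of the kind of energy does to a pair's gap, not the error of the harmonic treatment. For this pair the gap's move is 0.6 kcal/mol: within the 1.0 kcal/mol that covers eight cases of ten; the nitro member has the lower barrier in electronic energy and in free energy alike: the order holds.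

How often such an estimate holds was counted on some computed cases of the class; for further cases it may hold less often.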